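Start from what is drawn: `C[c:11]1[n:5][n:7][cH:8][n:6][n:3]1.CC(C)C[CH:1]=[CH2:9]>>CC(C)C[C@H:1]1[C@@:11]2(C)[N:5]=[N:7][C@H:8]([N:6]=[N:3]2)[CH2:9]1`. The left-hand molecule is a six-membered ring of four nitrogens and two carbons. Of its two ring carbons, C11 carries a methyl group and C8, across the ring, carries a hydrogen. Each has two ring nitrogens as neighbours: N3 and N5 on C11, N6 and N7 on C8. The alkene has a methylene end, C9, while C1 carries a hydrogen and a branched alkyl chain. Two bonds form, C11-C1 and C8-C9, joining the methyl-bearing ring carbon to the chain-bearing alkene carbon and the other ring carbon to the methylene end. C1-C9 drops to a single bond. C11-N3, C11-N5, N6-C8 and N7-C8 each drop to a single bond, while N3-N6 and N5-N7 each gain double-bond character.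

The step drawn here, read from left to right, is a Diels-Alder reaction of an azine with an alkene.

How high is the barrier of this step, and which number does that question mean? How far does the answer move with the kind of energy, and how far with the level?

Barriers are counted from the separated molecules; unless something else is named they are given in electronic energy, in the gas phase, at ωB97M-V/def2-TZVP//B3LYP-D3(BJ)/def2-SVP. For the bare electronic energy, the calculation gives a barrier in electronic energy above the separated molecules at ωB97M-V/def2-TZVP//B3LYP-D3(BJ)/def2-SVP in the gas phase that comes to 13.2 kcal/mol. The next kind of energy brings a barrier in electronic energy with zero-point energy above the separated molecules at ωB97M-V/def2-TZVP//B3LYP-D3(BJ)/def2-SVP in the gas phase that comes to 15.4 kcal/mol. Enthalpy comes after it, with a barrier in enthalpy above the separated molecules at ωB97M-V/def2-TZVP//B3LYP-D3(BJ)/def2-SVP in the gas phase that comes to 14.4 kcal/mol. Free energy then gives a barrier in free energy (harmonic, 1 atm) above the separated molecules at ωB97M-V/def2-TZVP//B3LYP-D3(BJ)/def2-SVP in the gas phase that comes to 29.8 kcal/mol.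

The treatment of low modes after Grimme places each vibration's entropy between that of a harmonic oscillator and that of a free rotor, closer to the rotor the softer the vibration, while zero-point energy and enthalpy stay harmonic. With this treatment the saddle point has a barrier in free energy (low modes after Grimme, 1 atm) above the separated molecules at ωB97M-V/def2-TZVP//B3LYP-D3(BJ)/def2-SVP in the gas phase that comes to 29.9 kcal/mol. A change of standard state then yields a barrier in free energy (harmonic, 1 M) above the separated molecules at ωB97M-V/def2-TZVP//B3LYP-D3(BJ)/def2-SVP in the gas phase that comes to 27.9 kcal/mol. Its counterpart is a barrier in free energy (low modes after Grimme, 1 M) above the separated molecules at ωB97M-V/def2-TZVP//B3LYP-D3(BJ)/def2-SVP in the gas phase that comes to 28.0 kcal/mol.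

What happens when the geometries stay fixed and only the level of the energy changes? The barrier in electronic energy above the separated molecules in the gas phase, always with the saddle point and the minima on both sides as optimised at B3LYP-D3(BJ)/def2-SVP, comes to 9.2 kcal/mol at B3LYP-D3(BJ)/def2-SVP, 18.4 kcal/mol at B3LYP/6-31G(d), 5.9 kcal/mol at PBE0-D3(BJ)/def2-SVP, 12.5 kcal/mol at ωB97X-D/6-311+G(d,p) and 13.2 kcal/mol at ωB97M-V/def2-TZVP. Counted as shifts, set against B3LYP-D3(BJ)/def2-SVP, B3LYP/6-31G(d)//B3LYP-D3(BJ)/def2-SVP raises the barrier, counted from the separated molecules, by 9.2 kcal/mol, both in electronic energy in the gas phase. In the same terms, set against B3LYP-D3(BJ)/def2-SVP, PBE0-D3(BJ)/def2-SVP//B3LYP-D3(BJ)/def2-SVP lowers the barrier, counted from the separated molecules, by 3.3 kcal/mol, both in electronic energy in the gas phase. For the remaining comparison, set against B3LYP-D3(BJ)/def2-SVP, ωB97X-D/6-311+G(d,p)//B3LYP-D3(BJ)/def2-SVP raises the barrier, counted from the separated molecules, by 3.3 kcal/mol, both in electronic energy in the gas phase.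

The path closes with a reaction energy of -16.4 kcal/mol in electronic energy between the minima at the two ends of the path at B3LYP-D3(BJ)/def2-SVP in the gas phase. The calculation also reaches a reaction energy of -21.6 kcal/mol in electronic energy between the minima at the two ends of the path at ωB97M-V/def2-TZVP//B3LYP-D3(BJ)/def2-SVP in the gas phase.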